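Right, structures first. I start from what is drawn: `OC[c:1]1nc[cH:5][n:6][n:7]1.FC(F)(F)c1ccc([C:8]#[CH:4])cc1>>OC[c:1]1nc[cH:5][c:8](-c2ccc(C(F)(F)F)cc2)[cH:4]1.[N:6]#[N:7]`. The ring partner is a six-membered ring holding three nitrogens, with a hydroxymethyl group on C1. C1 has N7 as one ring neighbour and the unlabelled ring nitrogen as the other. C5 carries a hydrogen and has N6 beside it, and N6 and N7 are bonded to each other. The other partner is a terminal alkyne. C4 carries a hydrogen, and C8 carries the aryl ring, with the trifluoromethyl group in the para position of that ring.

Now I count the changes. Two bonds form and two break. C1-C4 forms. C5-C8 forms. C1-N7 breaks. N6-C5 breaks. That cuts N6 and N7 out of the ring as dinitrogen, and C4 and C8 take their places, so the new six-membered ring holds one nitrogen. The aryl-bearing C8 ends up bonded to C5, and the hydrogen-bearing C4 ends up bonded to C1. The hydroxymethyl group stays on C1.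

As drawn, from left to right, this step is a Diels-Alder reaction of a triazine or pyridazine with an alkyne in which dinitrogen leaves in the same kinetic step. From the saddle point the path followed at this level leads down to the aromatic ring and dinitrogen; at the bicyclic adduct's geometry, far below the saddle point, it crosses a nearly flat shelf, falling only a little, without stopping at a minimum: on this path cycloaddition and loss of dinitrogen are one step.

I walk the path now, and for that I need heights and bond states. What follows is electronic energy at B3LYP-D3(BJ)/def2-SVP in the gas phase, with each barrier counted from the complex of the two partners, wherever nothing else is named. The bond orders are of Wiberg's kind, in the IAO basis and the charges are IAO charges.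

I look at the pair C1 and C4 and the pair C5 and C8, and at the two ring bonds that must break. The point at 1% of the stretch of the path in which the bonds change has an electronic energy at B3LYP-D3(BJ)/def2-SVP in the gas phase of 19.7 kcal/mol above the complex of the two partners, with 2.38 Å for C1-C4 (bond order 0.10), 2.60 Å for C5-C8 (0.07), 1.35 Å for C1-N7 (1.36), 1.34 Å for N6-C5 (1.45).

Next, the top of the climb. The saddle point of this step gives a barrier of 29.1 kcal/mol in electronic energy above the complex of the two partners at B3LYP-D3(BJ)/def2-SVP in the gas phase. Beside that I put a barrier of 29.3 kcal/mol in electronic energy above the complex of the two partners at ωB97M-V/def2-TZVP//B3LYP-D3(BJ)/def2-SVP in the gas phase.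

Where does the transition state lie? Early or late is judged here by the bond orders: on average the four forming and breaking bonds have come 21% of their way at the transition state (early under 40%, late over 60%), which makes it early; the place on the way, in per cent of the stretch, is a second measure.

Do the forming bonds and the breaking bonds change together or one after the other? Along the path C1-N7 lags behind C1-C4, and along the path N6-C5 lags behind C5-C8.

And the two bonds that break, C1-N7 and N6-C5, do they go one after the other? Along the path C1-N7 and N6-C5 change together.

How far along the stretch does each new bond reach its midpoint? C1-C4 is half changed at 22% of the stretch of the path in which the bonds change, and C5-C8 is half changed at 28% of that stretch.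

And each breaking bond? C1-N7 is half changed at 72% of that stretch, and N6-C5 is half changed at 73% of that stretch.

I go on to the ring bonds C1-N7 and N6-C5 once more, with C1-C4 and C5-C8 beside them. The point at 75% of the stretch of the path in which the bonds change has an electronic energy at B3LYP-D3(BJ)/def2-SVP in the gas phase of 16.5 kcal/mol below the complex of the two partners, with 1.48 Å for C1-C4 (bond order 1.07), 1.49 Å for C5-C8 (1.05), 1.73 Å for C1-N7 (0.65), 1.70 Å for N6-C5 (0.69). At 75% of that stretch the path is not yet at its end: the energy there lies 72.1 kcal/mol above the minimum at the product end of the path. The step as a whole has a reaction energy that comes to -88.6 kcal/mol in electronic energy between the minima at the two ends of the path at B3LYP-D3(BJ)/def2-SVP in the gas phase.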